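The forecaster thought first of an amino group that wanders. In the reactant `[NH2:5][C:3](=[O:7])/[C:8](O)=[N:1]\O` the amino nitrogen N5 sits on C3, the carbon that also carries O7. C3 is joined to C8, and C8 is doubly bonded to N1, the nitrogen with the hydroxyl group. In the product `[NH2:5][N:1](O)[C:8](O)=[C:3]=[O:7]` N5 stands on N1. The whole change is written `O/[N:1]=[C:8](/O)[C:3](=[O:7])[NH2:5]>>O[N:1]([C:8](O)=[C:3]=[O:7])[NH2:5]`.

What has to happen to the bonds? C3-N5 breaks and N5-N1 forms. In the drawn structures C8-N1 drops to a single bond and C8-C3 rises to a double bond. The atoms C3, C8, N1 and N5 close a ring of four at the transition state, and O7 stays outside it.

How costly should that be? The forecaster reasoned that stretching the bond from carbon to the amino nitrogen would give up the stabilisation of the amide. It reasoned that the lone pair on the migrating nitrogen would have to approach a nitrogen that already carries a lone pair and a hydroxyl group, which it thought electrostatically unfavourable. The forecaster argued that a ring of four would allow only poor overlap for the migrating group. A high barrier was expected from these three costs.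

Where on the path should the saddle point lie? The forecaster judged that the product, with its weak bond between two nitrogens and its ketene, would be the poorer structure. It reasoned that the transition state should therefore look like the product, that the breaking bond should be largely gone, and that the new bond should already be substantially made. The forecaster expected a late transition state with a long breaking bond and a short forming one.

Now the optimised saddle point. It has a single imaginary frequency of 749i cm-1, and the path runs in one stage. In that mode N5-N1 makes up 93% of the stretching of the two forming and breaking bonds in the imaginary mode.

How close has the amino nitrogen come to its new partner? The geometry shows an N5-N1 distance of 1.87 Å at the transition state, against an N5-N1 distance of 1.38 Å at the product end of the path. On this distance, the blind forecast of 1.75 Å for N5-N1 at the transition state was 0.12 Å too short, which counts as a hit.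

How long is the bond that N5 is leaving? It starts with a C3-N5 distance of 1.35 Å at the reactant end of the path, and the saddle point has a C3-N5 distance of 1.55 Å at the transition state. The forecast of 2.05 Å for C3-N5 was 0.50 Å too long.

What do the bond orders say about the same two bonds? A word on terms: by bond order is meant the Wiberg bond order in the IAO basis, by charge the IAO charge, at B3LYP-D3(BJ)/def2-SVP. The calculation finds an N5-N1 bond order of 0.58 at the transition state and a C3-N5 bond order of 0.79. Counted as progress, N5-N1 has covered 53% of the way to its product bond order, and C3-N5 has covered 37% of the way to its product bond order. The framework below the migrating group has a C8-C3 bond order of 1.32, a C8-N1 bond order of 1.11 and a C3-O7 bond order of 1.69.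

Where does that place the saddle point? On average the two forming and breaking bonds stand at 45% of their change in bond order. As to its position on the path, the blind forecast that the transition state would be late does not hold: the saddle point is central.

How is the charge spread over the atoms that trade partners? N5 goes from a charge of -0.48 e on N5 at the reactant end of the path to a charge of -0.35 e on N5 at the transition state. N1 goes from a charge of -0.19 e on N1 at the reactant end of the path to a charge of -0.01 e on N1 at the transition state.

What remains is the energy, and a convention comes with it: what follows is electronic energy at ωB97M-V/def2-TZVP on geometries from B3LYP-D3(BJ)/def2-SVP in the gas phase wherever nothing else is named, with each barrier counted from the minimum at the reactant end of the path. Between the two ends the computed path has a reaction energy of 62.3 kcal/mol in electronic energy between the minima at the two ends of the path at ωB97M-V/def2-TZVP//B3LYP-D3(BJ)/def2-SVP in the gas phase.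

How high is the saddle point? The climb comes out as a barrier of 96.4 kcal/mol in electronic energy above the minimum at the reactant end of the path at ωB97M-V/def2-TZVP//B3LYP-D3(BJ)/def2-SVP in the gas phase. Set against this number, the blind forecast of 52.0 kcal/mol for the barrier in electronic energy above the minimum at the reactant end of the path at ωB97M-V/def2-TZVP//B3LYP-D3(BJ)/def2-SVP in the gas phase was 44.4 kcal/mol too low.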